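`C[CH:9]=[O:5].C/[CH:4]=[CH:8]\N`

When C9-C4 and O5-C8 have to be made and C8-C4 and C9-O5 have to become single bonds, how high is the barrier of this step, and how far is it corrected?

Let us read the step as drawn: `C[CH:9]=[O:5].C/[CH:4]=[CH:8]\N>>C[C@H:9]1[O:5][C@@H:8](N)[C@H:4]1C`.

A carbon-carbon bond forms, a carbon-oxygen bond forms, a carbon-carbon double bond becomes a single bond and a carbon-oxygen double bond becomes a single bond: this step and the other members of its class, steps that start from two molecules, taken from a public data set and computed anew, share this pattern of bonds. The class takes in which changing bonds share an atom and leaves out all else in a structure; in size the members go up to 10 non-hydrogen atoms.

Take the two molecules in turn. The left-hand molecule is acetaldehyde: C9 carries a methyl group and one hydrogen and is double-bonded to O5, which carries nothing else. The right-hand molecule is an enamine, with a double bond between C4 and C8. C4 carries a methyl group and one hydrogen, C8 carries an amino group and one hydrogen, and the methyl and amino groups are drawn cis across that double bond.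

Now pair the atoms. C9-C4 forms, and O5-C8 forms. C8-C4 drops to a single bond, and C9-O5 drops to a single bond. At the saddle point the reacting atoms form a ring of four atoms.

The product is an oxetane, with O5 joined to both C9 and C8. C8 now bears the amino group and O5 on the same carbon, and C9, C8 and C4 are drawn as stereocentres.

One level throughout, B3LYP-D3(BJ)/def2-SVP, gas phase, geometries and harmonic frequencies included; in this class two molecules meet at the saddle point; each barrier is taken from the separated molecules. The energy that vibrations keep at absolute zero, the zero-point energy, differs between starting point and saddle point: that difference is added to the electronic barrier. This step's barrier is 31.4 kcal/mol in electronic energy and 33.6 kcal/mol with zero-point energy: a correction of +2.2 kcal/mol. The class is counted over 181 steps: their median correction is +1.0 kcal/mol, and four in five of them fall between +0.1 kcal/mol and +2.0 kcal/mol; the step told here lies over that range. With 1.0 kcal/mol added, the electronic barrier met the barrier with zero-point energy within 1.0 kcal/mol in at least four of five counted steps; the same serves for a further step of the class. Applied here the rule yields 32.4 kcal/mol, the calculation 33.6 kcal/mol; that leaves 1.2 kcal/mol, which is outside the margin.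

How often such an estimate holds was counted on some computed cases of the class; for further cases it may hold less often.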